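What can be read off before anything is computed? The two reactions as drawn are `O=C[C:9]([CH:6]=[CH2:8])=[CH2:4].Fc1cccc(C[CH:5]=[O:2])c1>>O=C[C:9]1=[CH:6][CH2:8][C@@H:5](Cc2cccc(F)c2)[O:2][CH2:4]1` for the 3-fluorophenyl member and `O=C[C:9]([CH:6]=[CH2:8])=[CH2:4].CN(C)C(=O)C[CH:5]=[O:2]>>CN(C)C(=O)C[C@@H:5]1[CH2:8][CH:6]=[C:9](C=O)[CH2:4][O:2]1` for the dimethylcarbamoyl member. Both share the diene `[CH2:8]=[CH:6][C:9](=[CH2:4])C=O`, with a formyl group on C9 and methylene ends at C4 and C8. The other reacting pair is the aldehyde carbon C5 and its oxygen O2. Neither of these two atoms carries the varied group. C5 bears a methylene, and that methylene bears the 3-fluorophenyl ring in one member and the dimethylcarbamoyl group in the other. The change stands one carbon away from C5, an atom that gains a bond. C8-C5 forms and C4-O2 forms, closing a ring of six atoms. In the drawing, C5-O2, C8-C6 and C9-C4 each drop to a single bond, and C6-C9 rises to a double bond.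

What does such a change lead one to look for? The forecaster reasoned that the aldehyde would be the electrophilic partner, and that a more electron-poor C5 should lower the barrier. It expected the 3-fluorophenyl ring to act mostly as a weakly polar substituent behind its saturated carbon. The dimethylcarbamoyl group was expected to pull electron density from C5 through the single methylene. The forecaster concluded that the dimethylcarbamoyl member should have the lower barrier, and it guessed a figure for the gap.

The level is ωB97M-V/def2-TZVP//B3LYP-D3(BJ)/def2-SVP in the gas phase, the energies are given in electronic energy and a barrier is counted from the separated molecules, unless something else is named. The blind forecast that the dimethylcarbamoyl member would have the lower barrier does not hold: the barrier in electronic energy above the separated molecules at ωB97M-V/def2-TZVP//B3LYP-D3(BJ)/def2-SVP in the gas phase for the 3-fluorophenyl member, 19.2 kcal/mol, is lower than that for the dimethylcarbamoyl member, 21.1 kcal/mol. On the size of the difference, the blind forecast of 1.5 kcal/mol for the gap by which the dimethylcarbamoyl member would lie below the other, both barriers taken in electronic energy above the separated molecules at ωB97M-V/def2-TZVP//B3LYP-D3(BJ)/def2-SVP in the gas phase, came out 3.4 kcal/mol too large. Member against member, the barrier in electronic energy above the separated molecules at ωB97M-V/def2-TZVP//B3LYP-D3(BJ)/def2-SVP in the gas phase of the 3-fluorophenyl member lies 1.9 kcal/mol below that of the dimethylcarbamoyl member.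

What has to be known next is the transition state of each member, whose reacting atoms form a ring of six atoms, endo in both. The varied group stands one carbon from C5. The bond to ask about next is C8-C5, then C4-O2. How long is each, how far has each come, and how evenly do the two change? The bond orders are of Wiberg's kind, in the IAO basis, at B3LYP-D3(BJ)/def2-SVP. The two members are about the same in the C8-C5 distance, the C4-O2 distance, the mean share of their change in bond order that the two forming bonds have made and the synchronicity, all at the transition state.

Where on the path does the saddle point stand? The transition state is central in both members.

And where does the step end? The reaction energy in electronic energy between the separate, relaxed molecules of the two sides at ωB97M-V/def2-TZVP//B3LYP-D3(BJ)/def2-SVP in the gas phase for the dimethylcarbamoyl member, -33.2 kcal/mol, and that for the 3-fluorophenyl member, -32.4 kcal/mol, are about the same.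

Does the difference in barrier hang on the level? The barrier in electronic energy above the separated molecules at B3LYP-D3(BJ)/def2-SVP in the gas phase for the dimethylcarbamoyl member, 15.9 kcal/mol, is higher than that for the 3-fluorophenyl member, 12.2 kcal/mol.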